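`Fc1cccc([C@H:9]2[CH:1]=[CH:4][CH2:8]2)c1`

The one substituent on the reacting carbons is an aryl group: a benzene ring bonded to C9, with a fluorine at the meta position, two ring bonds from the carbon attached to C9. Beside that ring, C9 holds one hydrogen. C1 and C4 hold one hydrogen each, and C8 is a methylene carbon with two hydrogens. The aryl group therefore stands on a ring carbon that has C1 on one side and C8 on the other. The reaction as drawn is `Fc1cccc([C@H:9]2[CH:1]=[CH:4][CH2:8]2)c1>>Fc1cccc(/[CH:9]=[CH:1]\[CH:4]=[CH2:8])c1`. The step drawn here, read from left to right, is an electrocyclic ring opening of a cyclobutene.

The left side holds a cyclobutene, a ring of four carbons with one double bond in it. Reading round that ring from the carbon with the aryl group, C9 is joined to C1, C1 is double-bonded to C4, C4 is joined to C8, and C8 closes back onto C9. On the right side the same four carbons make an open chain with two double bonds, a diene, with the aryl ring at one end and a methylene at the other.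

Now the bookkeeping, the way I would mark it up with a pencil. C9-C8 breaks, and the ring opens at that point. C9-C1 rises to a double bond. C4-C8 rises to a double bond. C1-C4 drops to a single bond. The chain then runs C9, C1, C4, C8 in that order, with a double bond at each outer pair of carbons and a single bond in the middle. One molecule goes in and one comes out, with the same atoms, so the product is an isomer of the reactant.

The aryl ring and its fluorine stay as drawn, and so do the hydrogens: C9 keeps its hydrogen and C8 keeps its two. The product is drawn cis at C9-C1, with the aryl ring on C9 and the vinyl group on C1 on the same side of that double bond. C9 is a stereocentre in the reactant as drawn and has stopped being one in the product.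

A bond's progress is the share made of its change in Wiberg bond order from end to end of the path; the energies, electronic, in the gas phase, at B3LYP-D3(BJ)/def2-SVP, count from the minimum at the reactant end of the path. 35.4 kcal/mol is the barrier, -9.5 kcal/mol the reaction energy. At the saddle point C9-C8 measures 2.20 Å (bond order 0.55). The 210 steps of its class, computed alike, have a median of 45% for how far the breaking bond has come at the saddle point, and eight of ten lie between 41% and 49%; here it is 46%: this step lies inside that span. Of these steps the half with a reaction energy of -9.5 kcal/mol or under has its saddle points at a median of 46%, the other half at 43%: 3 points apart, the more downhill half the further along, but step by step no tie bears it out (a correlation of +0.08 between reaction energy and progress): in this class the two halves do not part clearly; this step is of the more downhill half. Three classes, computed alike and ordered by their median reaction energies, each with that median and, behind it, the median of how far the bonds have come at its saddle points: a 1,3-dipolar cycloaddition of a nitrile sulfide to an alkyne, 205 steps: -75.4 kcal/mol, 18%; a 1,3-dipolar cycloaddition of an azimine to an alkene, 45 steps: -26.9 kcal/mol, 39%; this step's class, 210 steps: -9.5 kcal/mol, 45%. On a next step of this step's class allow for 4 points to either side of the class's median: eight of ten or more of its steps lie within that.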